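In `O=Cc1ccc([C:1]#[N+:6][S-:3])cc1.Br[C:5]#[CH:2]>>O=Cc1ccc(-[c:1]2[n:6][s:3][cH:2][c:5]2Br)cc1`, two bonds have to be made and none has to be broken: C1-C5 forms between the carbon of the nitrile sulfide and the bromine-bearing carbon of the alkyne, and S3-C2 forms between the sulfur of the nitrile sulfide and the alkyne carbon that bears hydrogen. One reactant is a nitrile sulfide attached to a benzene ring. Its C1 is bonded to that ring and joined by a triple bond to N6, which carries a formal positive charge; N6 is bonded in turn to S3, which carries a formal negative charge. The reacting ends of this molecule are C1 and S3, with N6 between them. An aldehyde group stands on the ring carbon opposite the one that bears C1. The other reactant is bromoacetylene, in which a triple bond joins C5, bearing the bromine atom, to C2, bearing the hydrogen atom. The product has no triple bond and carries a new ring of five atoms. In that ring, C1 bears the aryl group, C5 the bromine atom and C2 the hydrogen atom.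

The numbers of 37 reactions of our own computing, each, as drawn, a 1,3-dipolar cycloaddition of a nitrile sulfide to an alkyne, stand together on a card (a summary in numbers, counted over reactions of one class) of this reaction's class; all of them pair a nitrile sulfide with a terminal alkyne; where a reaction has more than one path, the card counts the one that bonds the substituted carbon of the alkyne to the carbon end of the dipole. The level is ωB97M-V/def2-TZVP//B3LYP-D3(BJ)/def2-SVP in the gas phase, the energies are electronic, and a barrier counts from the separated molecules. Eight of ten barriers of the card lie between 10.7 kcal/mol and 12.5 kcal/mol; the median is 11.8 kcal/mol. On its own members, one left out at a time, the card's estimate errs by 0.6 kcal/mol on the mean and stays within two kcal/mol for 100% of them. The card's estimate for this reaction, made without it, comes to 11.8 kcal/mol. For this reaction the calculation gives a barrier of 10.9 kcal/mol. Against the card's middle eight tenths this barrier lies inside the span. The estimate is 0.9 kcal/mol too high; this miss is larger than the card's mean error, 0.6 kcal/mol. At the saddle point, C1-C5: between 2.38 Å and 2.40 Å in eight of ten of the card's reactions, 2.38 Å by the card's estimate, 2.39 Å in the calculation; S3-C2: between 2.66 Å and 2.68 Å in eight of ten of the card's reactions, 2.67 Å by the card's estimate, 2.67 Å in the calculation.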